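How high a barrier stands between the two partners and the product of this step?

The drawn reaction is `O(C)c1c(OC)c(cc(/C=C/C(=O)/[CH:1]=[CH:6]/c2sccc2C)c1)OC.O(C(C[S-:9])=O)C>>[O-]C(=[CH:1]/[C@@H:6](c1sccc1C)[S:9]CC(=O)OC)/C=C/c1cc(c(c(c1)OC)OC)OC`.

Read left to right, the step is a conjugate addition of a thiolate to an unsaturated carbonyl compound.

The substrate has a ketone at its centre with an alkene on each side. C6 is the alkene carbon bonded to the methylthiophene ring, and C1 is its neighbour, bonded to the carbonyl carbon. On the other side of the ketone, the second alkene carries the trimethoxyphenyl ring, and the drawing leaves that alkene untouched. In the thiolate, S9 bears the negative charge and sits on a methylene group that also carries the ester group.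

Across the arrow, C6-S9 forms, C1-C6 and the ketone C=O each drop to a single bond, and the bond from C1 to the carbonyl carbon rises to a double bond. In the product, the negative charge sits on the oxygen of the former carbonyl group.

That leaves four open questions. How long is the forming bond at the transition state? How much double-bond character remains in C1-C6 there? Does charge move from the thiolate to the substrate? And where does the step finish in energy? A neural network potential named OrbMol v2 produced both energies and geometries. The potential was trained to match ωB97M-V/def2-TZVPD. Geometries and energies both carry a correction from a small network taught on like steps at the potential's target DFT level.

The computation finds C6-S9 at 2.22 Å at the saddle and C6-S9 at 1.92 Å at the product end.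

In what comes next, GFN2-xTB gave both the charges and the Wiberg bond orders. The computed bonding comes out as C6-S9 with a bond order of 0.46 at the transition state and C1-C6 with a bond order of 1.36.

Which partner gives electrons? The thioglycolate thiolate has given up electron density at the transition state, and the substrate has taken up electron density at the saddle point.

Now for the height of the step.

For the energies, gas-phase electronic energy is meant, measured from the two partners' complex.

The calculation puts this step at a 5.6 kcal/mol barrier. The start is one located arrangement of the partners, in one conformer, which need not be the lowest.

The energy balance of the step is a reaction energy of 2.2 kcal/mol, between the minima at either end. The saddle point lies below the separated partners.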